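Notes to self on the methyl shift in `[H]/[N:1]=[C:5](\C)C(C)(C)[C:6](O)([OH:8])[CH3:3]`, going to `CC(C)([C:5](C)([NH2:1])[CH3:3])[C:6](O)=[O:8]`.

What the forecaster could see: the two drawn structures, the bonds that change, and the method and medium of the calculation. What it could not see: any energy, any length, any bond order. Everything below up to the numbers is reasoning from the drawing alone.

What the drawing says. C6 carries two hydroxyl groups and the methyl carbon C3. C5 is the imine carbon, doubly bonded to N1. Between C5 and C6 sits a quaternary carbon with two methyl groups, so the two termini are not neighbours. In the step, C6-C3 breaks and C3-C5 forms, which moves the methyl group from one terminus to the other. In the same step O8-H8 breaks and N1-H8 forms, which moves the proton from the hydroxyl oxygen to the nitrogen. C6 ends up as the carbon of a carboxylic acid and C5 as a saturated carbon bearing an amino group.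

Now the forecast. The forecaster reasoned that a methyl group crossing over the intervening carbon in a neutral molecule should be expensive, since no cationic centre is there to ease the bridging. It therefore expected a very high barrier. The forecaster pictured the migrating methyl as weakly bound to both termini at the top, about midway between them, and its guess for the stretched bond to C6 followed from that. The proton transfer was expected to run through a comfortable cyclic array and to be fairly advanced at the top. The forecaster argued that the developing carbonyl at C6 would push the proton off the oxygen, and that the nitrogen would pull it on as the imine double bond is used up. Even so, it guessed a nitrogen-hydrogen bond only partly made. For the position of the transition state the forecaster expected a central one.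

On to the calculation, geometry before energy. In the optimised saddle point the reacting atoms form a ring of six. The methyl carbon there sits between its two partners, with C6-C3 measuring 2.09 Å at the transition state, against C6-C3 measuring 1.53 Å at the reactant end of the path. The blind forecast of 2.20 Å for C6-C3 at the transition state came out 0.11 Å too long, which counts as a hit. The other side of the methyl transfer has C3-C5 measuring 2.45 Å, to be set beside C3-C5 measuring 1.55 Å at the product end of the path. The forecaster had pictured the methyl about midway, but at the saddle point it lies nearer to C6 than to C5.

Then the proton. The saddle-point geometry has N1-H8 measuring 1.06 Å at the transition state, and the finished amine has N1-H8 measuring 1.02 Å at the product end of the path. On this distance, the blind forecast of 1.30 Å for N1-H8 at the transition state came out 0.24 Å too long. The bond the proton is leaving appears as O8-H8 measuring 1.65 Å.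

How far has each bond come? A convention to fix beforehand: by bond order is meant the Wiberg bond order in the IAO basis, by charge the IAO charge, at B3LYP-D3(BJ)/def2-SVP. For the proton pair, O8-H8 has made 83% of its change in bond order at the transition state, and N1-H8 has made 79% of its change in bond order. For the methyl pair, C6-C3 has made 54% of its change in bond order, and C3-C5 has made 23% of its change in bond order. Over the set, the four forming and breaking bonds have made 60% of their change in bond order on average. As to where the saddle point lies, the blind forecast that the transition state would be central holds: the saddle point is central.

Finally the energies. Convention for these: what follows is electronic energy at ωB97M-V/def2-TZVP on geometries from B3LYP-D3(BJ)/def2-SVP in the gas phase wherever nothing else is named, with each barrier counted from the minimum at the reactant end of the path. The step as a whole comes with a reaction energy of -15.2 kcal/mol in electronic energy between the minima at the two ends of the path at ωB97M-V/def2-TZVP//B3LYP-D3(BJ)/def2-SVP in the gas phase. The climb to the six-atom ring is a 57.9 kcal/mol barrier in electronic energy above the minimum at the reactant end of the path at ωB97M-V/def2-TZVP//B3LYP-D3(BJ)/def2-SVP in the gas phase. The blind forecast of 55.0 kcal/mol for the barrier in electronic energy above the minimum at the reactant end of the path at ωB97M-V/def2-TZVP//B3LYP-D3(BJ)/def2-SVP in the gas phase came out 2.9 kcal/mol too low.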